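The bonds to be made and broken, named by their atom labels, are read from the drawing `[CH:9]#[N+:1][S-:6].COC(=O)O[CH:8]=[C:5](C)C>>COC(=O)O[C@H:8]1[S:6][N:1]=[CH:9][C:5]1(C)C`. The step drawn here, read from left to right, is a 1,3-dipolar cycloaddition of a nitrile sulfide to an alkene. Two bonds form, C9-C5 and S6-C8, and each joins an end of the nitrile sulfide to a carbon of the alkene. C5-C8 drops to a single bond. C9-N1, triple in the reactant, is a double bond in the product. The nitrile sulfide is a chain of three atoms: C9 carries one hydrogen, N1 bears the formal positive charge, and S6, at the other end of the chain, bears the formal negative charge. The alkene is an enol carbonate: C8 carries one hydrogen and an oxygen of the methyl carbonate group, and C5 carries two methyl groups. The new bonds pair C9 with the dimethyl-substituted C5, and S6 with the oxygen-bearing C8. The product is a neutral molecule with no formal charges, built on a five-membered ring of one sulfur, one nitrogen and three carbons. Going round the ring from C8, the atoms are S6, N1, C9 and C5. C8 is a stereocentre in the product, drawn as one configuration. Both levels are run on one set of geometries, from B3LYP-D3(BJ)/def2-SVP; the energies are electronic, in the gas phase; by reaction energy is meant the difference between the separate, relaxed molecules of the two sides. At B3LYP-D3(BJ)/def2-SVP this step's reaction energy is -44.0 kcal/mol; at ωB97M-V/def2-TZVP it is -52.9 kcal/mol; that is a shift of -8.9 kcal/mol. For this class (792 counted steps), the median shift is -7.6 kcal/mol and eight of ten fall between -9.4 kcal/mol and -6.3 kcal/mol; this step is among those counted and lies inside that span. As to a further step of the class, its reaction energy at B3LYP-D3(BJ)/def2-SVP less 7.6 kcal/mol stands for the one at ωB97M-V/def2-TZVP, give or take 1.8 kcal/mol, as far as that span reaches from the median; the margin is on the shift between the two levels alone, not on how accurate either level is. This step by the rule: -44.0 kcal/mol less 7.6 kcal/mol comes to -51.6 kcal/mol; the calculation at ωB97M-V/def2-TZVP has -52.9 kcal/mol; the difference, 1.3 kcal/mol, is inside the margin.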